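`[O:5]1[O:2][O:9][CH2:7][CH2:1]1`

The bonds to follow are C7-C1 and O2-O5, which have to be broken, and C7-O9 and O5-C1, which have to be made into double bonds, all in this reaction: `[O:5]1[O:2][O:9][CH2:7][CH2:1]1>>[O:5]=[CH2:1].[O-:2][O+:9]=[CH2:7]`.

The step drawn here, read from left to right, is a cycloreversion of a primary ozonide to a carbonyl oxide and a carbonyl compound.

What does the reactant consist of? The reactant `[O:5]1[O:2][O:9][CH2:7][CH2:1]1` is a five-membered ring of three oxygens and two carbons. The oxygens stand in an unbroken chain, O5, O2, O9, with O2 in the middle. C1 is bonded to O5, C7 is bonded to O9, and C1 and C7 are bonded to each other, which closes the ring.

What do the reacting atoms carry? Each of C1 and C7 bears two hydrogens, so both carbons are methylene groups, and their only other neighbours are ring atoms. No substituent sits on either carbon or next to it. The three oxygens bear no hydrogen and have only ring atoms as neighbours.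

Where does the ring open? C7-C1 breaks, and this is the one carbon-carbon bond in the molecule. O2-O5 breaks as well, and this is one of the two oxygen-oxygen bonds of the chain. The other oxygen-oxygen bond stays, and so the chain of three oxygens is parted into one oxygen on one side and two on the other.

Which atoms end up in which product? C1 keeps O5 and its two hydrogens, and these atoms make up the carbonyl compound `[O:5]=[CH2:1]`. C7 keeps O9, O2 and its two hydrogens, and these atoms make up the carbonyl oxide `[O-:2][O+:9]=[CH2:7]`. Each product thus carries one carbon of the ring.

What is gained in exchange for the two broken bonds? No pair of atoms is newly joined here, since every bond in the products already links the same two atoms in the ring. C7-O9 rises to a double bond, and O5-C1 rises to a double bond. The carbonyl oxide as drawn has a formal positive charge on O9 and a formal negative charge on O2, while the carbonyl compound and the ring have no formal charges.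

How far along the path from the ring to the two fragments does the saddle point lie, and where does that place this step among its like?

How far a bond has come means the share that it has made of its change in Wiberg bond order between the path's two ends; energies are electronic, at B3LYP-D3(BJ)/def2-SVP, in the gas phase, counted from the minimum at the reactant end of the path. 19.0 kcal/mol up to the saddle point, -0.2 kcal/mol from end to end of the path. The saddle point in numbers: C7-C1 1.94 Å (bond order 0.49) and O2-O5 2.13 Å (bond order 0.32).

The 32 steps of its class, computed alike, have a median of 54% for how far the two breaking bonds have come at the saddle point, and eight of ten lie between 53% and 58%; here it is 58% on the mean: this step lies at the upper edge of that span. These steps split at their median reaction energy, -10.1 kcal/mol: the more downhill half has its saddle points at a median of 54%, the other half at 56%: in this class the bonds have come less far at the saddle points of the more downhill steps; this step is of the less downhill half. Three classes, computed alike and ordered by their median reaction energies, each with that median and, behind it, the median of how far the bonds have come at its saddle points: 233 steps of the kind a 1,3-dipolar cycloaddition of a diazo compound to an alkyne: -44.0 kcal/mol, 27%; this step's own class, 32 steps: -10.1 kcal/mol, 54%; 73 steps of the kind a 1,5-shift of an acyl group between the two oxygens of an enol ester of a 1,3-dicarbonyl compound: +0.3 kcal/mol, 50%. Over the steps of this step's class the bond in C7-C1's place is the further along at the saddle point in 0 of every 100, the one in O2-O5's place in 91; in 9 the two are level or no call can be made; in this step O2-O5 is the further along.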